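The reactant `C[Si](C)(C)/[CH:2]=[CH:1]/[CH2:4][O:6][C:7](C)=[NH:8]` carries a trimethylsilyl group on the alkene carbon C2, and its other alkene carbon, C1, is joined to the methylene carbon C4. C4 bears O6, the oxygen of an imidate group, in which C7 holds a methyl group, a single bond to O6 and a double bond to the nitrogen N8, which bears one hydrogen. The product is `C[Si](C)(C)[C@@H:2]([NH:8][C:7](C)=[O:6])[CH:1]=[CH2:4]`. As drawn, from left to right, this step is a [3,3]-sigmatropic rearrangement of an allylic imidate to an amide (the Overman type). The new bond N8-C2 forms and O6-C4 breaks. N8-C7 drops to a single bond, and C7-O6 rises to a double bond, which gives an amide group with N8 as its nitrogen. C4-C1 rises to a double bond and C1-C2 drops to a single bond, which gives a terminal vinyl group. C2 is a stereocentre in the product, bearing the trimethylsilyl group, the amide nitrogen N8, the vinyl group and one hydrogen. A barrier is counted from the reactant at its lowest located minimum; one level serves throughout, B3LYP-D3(BJ)/def2-SVP, and the energies are electronic; the structures are the gas-phase ones throughout, and a solvent model is laid on them in single-point calculations. For this step the calculation gives a barrier of 33.3 kcal/mol in the gas phase and of 33.0 kcal/mol in a conductor-like polarizable continuum model of toluene: the change of medium shifts the barrier by -0.3 kcal/mol. In the class as counted, 395 steps, eight of ten shifts lie from -1.7 kcal/mol to -0.2 kcal/mol, around a median of -1.0 kcal/mol; this step is one of the counted; it lies within that span. Turning to a further step of this class, its barrier in the gas phase less 1.0 kcal/mol stands for the one in the conductor-like model of toluene; the margin that goes with the estimate is 0.8 kcal/mol, the span's greatest distance from the median; what the margin covers is the shift's spread among the counted steps, not a model's error; with 0.8 kcal/mol of margin on 1.0 kcal/mol, eight cases of ten share the sign of the shift, while its size runs from -1.7 kcal/mol to -0.2 kcal/mol. Worked through for this step, 33.3 kcal/mol less 1.0 kcal/mol equals 32.3 kcal/mol; computed in the conductor-like model of toluene, the barrier is 33.0 kcal/mol, a distance of 0.7 kcal/mol, inside the margin; without the 1.0 kcal/mol of the rule the gap is 0.3 kcal/mol, the smaller of the two: here the 1.0 kcal/mol takes the estimate further off.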